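`Clc1ccccc1[C:8]1=[CH:4][CH2:9]O[CH2:3]1>>Clc1ccccc1-[c:8]1[cH:4][cH:9]o[cH:3]1.[H][H]`

`CC[C:8]1=[CH:4][CH2:9]O[CH2:3]1>>CC[c:8]1[cH:4][cH:9]o[cH:3]1.[H][H]`

Each of the two reactions drawn here, read from left to right, is a loss of dihydrogen from a five-membered ring (a 1,4-elimination across the ring).

One change separates the two structures: the group on C8 is a 2-chlorophenyl ring in the 2-chlorophenyl member and an ethyl chain in the ethyl member. The rest of the drawing is shared. Each reactant is a five-membered ring of four carbons and one oxygen. Going round it: C8, C4, C9, the oxygen, C3, and back to C8. C4-C8 is the drawn double bond. C3 and C9 are the two ring carbons bonded to the oxygen, and each carries two hydrogens; H3 on C3 and H9 on C9 are the ones that react. In both members C3-H3 breaks, H9-C9 breaks and H9-H3 forms. In the ring, C4-C8 drops to a single bond, C9-C4 rises to a double bond and C8-C3 rises to a double bond. Position of the group: C8 holds neither reacting hydrogen, is bonded directly to C3, and is separated from C9 by C4. In the 2-chlorophenyl member the chlorine sits on the aryl carbon next to the one attached to C8; the ethyl chain is attached through its methylene carbon. The products are dihydrogen, made of H9 and H3, and a furan that keeps the group on C8.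

A barrier means, for both members, the height above the reactant at its lowest located minimum; all barriers here are electronic energies from one level, B3LYP-D3(BJ)/def2-SVP; one set of geometries, from the gas phase, serves both media; two barriers that lie 1.0 kcal/mol or less apart count as too close to call.

The barriers in the gas phase are 50.4 kcal/mol for the 2-chlorophenyl member and 51.8 kcal/mol for the ethyl member: the 2-chlorophenyl member has the lower barrier, by 1.4 kcal/mol.

The 2-chlorophenyl member comes to a barrier of 50.6 kcal/mol in a conductor-like polarizable continuum model of toluene, the ethyl member to one of 51.9 kcal/mol; between the two lies a gap of 1.3 kcal/mol, the 2-chlorophenyl member being the lower.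

The barriers move by +0.2 kcal/mol for the 2-chlorophenyl member and by +0.1 kcal/mol for the ethyl member between the gas phase and the conductor-like model of toluene; taken as the ethyl member's barrier less the 2-chlorophenyl member's, the gap is +1.4 kcal/mol in the gas phase and +1.3 kcal/mol in the conductor-like model of toluene, a move of 0.1 kcal/mol.

Taking the counted pairs of the class together, 245 pairs of 213 reactions, 0.3 kcal/mol is the median size of a barrier's move and 0.1 kcal/mol that of a gap's; eight of ten gaps move by 0.1 kcal/mol or less; 72 of the pairs have a gap that is called in the gas phase: in the conductor-like model of toluene the order is kept in 64 of these, turned round in none and too close to call in 8; this pair is among those counted.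

If a further pair of this class is in question, take the gap in the gas phase as the estimate of the gap in the conductor-like model of toluene, usually to within 0.1 kcal/mol; the barriers themselves move at least twice as far: 0.3 kcal/mol in the median against 0.1 kcal/mol; these numbers are on the change of medium alone, not on how true the continuum model is.

This pair's gap moves by 0.1 kcal/mol, within the allowance of 0.1 kcal/mol; the 2-chlorophenyl member has the lower barrier in the gas phase and in the conductor-like model of toluene alike: the order holds.

How often such an estimate holds was counted on some computed cases of the class; for further cases it may hold less often.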